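`C=[C:1]([C-:8]=[NH2+:4])/[C:6](O)=C\C`

Let us put the bonds on the board. C6-C8 forms and C6-C1 breaks. That is all the connectivity that changes: the carbon C6, which carries the hydroxyl group and the propenyl end, leaves C1 and arrives on its neighbour C8. We draw the starting structure as `C=[C:1]([C-:8]=[NH2+:4])/[C:6](O)=C\C`, with a formal negative charge on C8 and a formal positive charge on N4. The product is `C=[C:1]=[C:8](/[C:6](O)=C\C)[NH2:4]`, and there the formal charges are gone. In the drawings C8-N4 drops to a single bond, while C8-C1 rises to a double bond, so C1 ends up doubly bonded on both sides, to the terminal methylene and to C8.

The migrating carbon has to touch both its old and its new partner on the way. At the saddle point the reacting atoms C1, C8 and C6 form a ring of three atoms. The saddle point and the minima on both sides of it are optimised at B3LYP-D3(BJ)/def2-SVP in the gas phase; every other level we look at is a single point on those geometries.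

Now the questions we want answered. How high is the climb for this shift of C6? How much does that number move when we change the level and keep the structures? Which way does it move?

We fix the bookkeeping once: barriers are counted from the minimum at the reactant end of the path; unless something else is named they are given in electronic energy, in the gas phase, at B3LYP-D3(BJ)/def2-SVP.

We take the shifts as they come, starting with the level closest in name to the geometry's own. The calculation gives the following for it: going from B3LYP-D3(BJ)/def2-SVP to B3LYP/def2-SVP//B3LYP-D3(BJ)/def2-SVP, in electronic energy in the gas phase, moves the barrier, counted from the minimum at the reactant end of the path, by 0.1 kcal/mol, which counts as about the same. Next we change to the other level on our list, and here going from B3LYP-D3(BJ)/def2-SVP to ωB97M-V/def2-TZVP//B3LYP-D3(BJ)/def2-SVP, in electronic energy in the gas phase, raises the barrier, counted from the minimum at the reactant end of the path, by 2.0 kcal/mol.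

With the shifts on the board we write the barriers themselves underneath, in the same order of levels. The calculation finds that, with the saddle point and the minima on both sides kept as optimised at B3LYP-D3(BJ)/def2-SVP, the barrier in electronic energy above the minimum at the reactant end of the path in the gas phase comes to 34.4 kcal/mol at B3LYP-D3(BJ)/def2-SVP, 34.6 kcal/mol at B3LYP/def2-SVP and 36.4 kcal/mol at ωB97M-V/def2-TZVP.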